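`c1csc([C:1]#[N+:8][O-:3])c1.CN(C)[C:6]#[C:4]C`

Two new bonds have to be made here, C1-C4 and O3-C6, in `c1csc([C:1]#[N+:8][O-:3])c1.CN(C)[C:6]#[C:4]C>>CN(C)[c:6]1[o:3][n:8][c:1](-c2cccs2)[c:4]1C`. On the left, C1 carries the thiophene ring and is joined to N8, and N8 is joined to O3. In the other molecule, C4 carries a methyl group, C6 carries the dimethylamino group, and C4 and C6 are joined to each other. C1-N8 and C4-C6 are drawn triple on the left. Both stand in the ring on the right, which holds five atoms: O3, N8, C1, C4 and C6.

The step drawn here, read from left to right, is a 1,3-dipolar cycloaddition of a nitrile oxide to an alkyne.

How high is the saddle point between these two ends? And what does "the barrier" mean, when one and the same saddle point can be quoted in several kinds of energy? A starting convention settles the first question: unless something else is named, an energy here is an electronic energy at ωB97M-V/def2-TZVP on geometries from B3LYP-D3(BJ)/def2-SVP in the gas phase and a barrier is counted from the complex of the two partners. The climb comes out as a barrier of 17.6 kcal/mol above the complex of the two partners, in electronic energy at ωB97M-V/def2-TZVP//B3LYP-D3(BJ)/def2-SVP in the gas phase.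

What happens once the nuclei vibrate? The next kind of energy brings a barrier of 17.5 kcal/mol above the complex of the two partners, in electronic energy with zero-point energy at ωB97M-V/def2-TZVP//B3LYP-D3(BJ)/def2-SVP in the gas phase.

Where does the enthalpy place the saddle point? The enthalpy of activation is the difference in heat content between the saddle point and the starting complex, with thermal vibrational energy and the pressure-volume term included. The calculation arrives at a barrier of 16.5 kcal/mol above the complex of the two partners, in enthalpy at ωB97M-V/def2-TZVP//B3LYP-D3(BJ)/def2-SVP in the gas phase. Seen from the electronic energy, going from electronic energy to enthalpy at B3LYP-D3(BJ)/def2-SVP in the gas phase lowers the barrier, counted from the complex of the two partners, by 1.1 kcal/mol.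

And the free energy? Here the saddle point stands at a barrier of 19.4 kcal/mol above the complex of the two partners, in free energy (harmonic, 1 atm) at ωB97M-V/def2-TZVP//B3LYP-D3(BJ)/def2-SVP in the gas phase.

Does the handling of the low modes matter? With that choice made, the step has a barrier of 18.7 kcal/mol above the complex of the two partners, in free energy (low modes after Grimme, 1 atm) at ωB97M-V/def2-TZVP//B3LYP-D3(BJ)/def2-SVP in the gas phase.

One question about the barrier remains open, the standard state. For the first treatment of the modes, the step has a barrier of 19.4 kcal/mol above the complex of the two partners, in free energy (harmonic, 1 M) at ωB97M-V/def2-TZVP//B3LYP-D3(BJ)/def2-SVP in the gas phase. For the second, it has a barrier of 18.7 kcal/mol above the complex of the two partners, in free energy (low modes after Grimme, 1 M) at ωB97M-V/def2-TZVP//B3LYP-D3(BJ)/def2-SVP in the gas phase.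

Where does the step lead? It ends in `Cc1c(-c2cccs2)noc1N(C)C`.

The path has a reaction energy of -81.5 kcal/mol between the minima at the two ends of the path, in electronic energy at ωB97M-V/def2-TZVP//B3LYP-D3(BJ)/def2-SVP in the gas phase.

The step has a reaction energy of -73.7 kcal/mol between the minima at the two ends of the path, in electronic energy at B3LYP-D3(BJ)/def2-SVP in the gas phase.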